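Three carbons form the chain that carries the reacting atoms of `COc1cccc([C:1](=[O:8])/[CH:9]=[C:2](/C)[O:7][CH:5]=O)c1`. C1, at one end, is a ketone carbon: it holds O8 by a double bond and bears a benzene ring with a methoxy group in the meta position. C9, in the middle, carries one hydrogen and is joined to C1 by a single bond and to C2 by a double bond. C2, at the other end, bears a methyl group and O7. O7 links C2 to C5, and C5 is the carbon of a formyl group, with its own hydrogen and a doubly bound oxygen that stays outside the list of changing bonds. The molecule is thus the formate ester of an enol, with an aryl ketone at one end of the chain and the ester oxygen at the other. In the reaction `COc1cccc([C:1](=[O:8])/[CH:9]=[C:2](/C)[O:7][CH:5]=O)c1>>COc1cccc(/[C:1]([O:8][CH:5]=O)=[CH:9]/[C:2](C)=[O:7])c1`, the O8-C5 bond forms and the O7-C5 bond breaks, so the formyl group passes from one oxygen to the other. In the same step, the C1-C9 bond rises to a double bond, the C2-O7 bond rises to a double bond, the O8-C1 bond drops to a single bond and the C9-C2 bond drops to a single bond. The product is `COc1cccc(/[C:1](=[CH:9]/[C:2](C)=[O:7])[O:8][CH:5]=O)c1`. The methoxy-bearing ring stays on C1, which now also carries O8, and O8 carries the formyl group. The hydrogen stays on C9. The methyl group stays on C2, which with O7 now makes up an acetyl group attached to C9. The product is again the formate ester of an enol, now with the ester oxygen at the aryl end of the chain and the ketone at the methyl end. This reaction's class has a card, which rests on 35 reactions of our own computing; each is, as drawn, a 1,5-shift of an acyl group between the two oxygens of an enol ester of a 1,3-dicarbonyl compound, and has a path that joins its two ends; all of them start from an enol formate, acetate or other ester formed at the acetyl group of a 1,3-diketone, or an enol acetate formed at the formyl group of a 3-oxoaldehyde, and have 14 to 23 non-hydrogen atoms in all; the same holds of this reaction, which is not one of them. A barrier counts from the minimum at the reactant end of the path; all energies are electronic, at ωB97M-V/def2-TZVP//B3LYP-D3(BJ)/def2-SVP in the gas phase. The card's barriers have a median of 14.5 kcal/mol, which is the card's estimate for this reaction; eight of ten lie between 12.4 kcal/mol and 16.6 kcal/mol. With each member left out in turn, the median of the others misses its barrier by 1.1 kcal/mol on the mean and comes within two kcal/mol for 77% of them. This reaction's calculated barrier is 11.4 kcal/mol. Against the card's middle eight tenths this barrier lies under the span's lower end. At 3.1 kcal/mol too high, the estimate's miss is larger than the card's mean error of 1.1 kcal/mol. At the saddle point, O8-C5: between 1.67 Å and 1.78 Å in eight of ten of the card's reactions, 1.75 Å in their median, which is the estimate, 1.67 Å in the calculation, 0.08 Å apart; O7-C5: between 1.68 Å and 1.80 Å in eight of ten of the card's reactions, 1.76 Å in their median, which is the estimate, 1.68 Å in the calculation, 0.08 Å apart. Judged by how far the bond changes have come, the transition state is central.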